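I start where the forecaster started. The forecaster thought of a vinyl group that changes its anchor and keeps its own double bond. I check that against the drawing. The reactant is `C=[CH:4][C@@H:8](C)[C:2](N)=[O:6]`. C4 is the inner carbon of the vinyl group. It hangs on C8, the carbon that also bears a methyl group. C8 is joined to C2, the amide carbon, and C2 carries the amino group and O6. The product is `C=[CH:4][O:6]/[C:2](N)=[CH:8]/C`. There C4 sits on O6. So the list is short. C8-C4 breaks. C4-O6 forms. C8-C2 rises to a double bond. C2-O6 drops to a single bond. The reacting atoms C4, C8, C2 and O6 close a ring of four atoms at the saddle point.

Now the forecaster's line of thought. The forecaster reasoned that this is a shift of the vinyl carbon across a frame of three atoms, with four electrons in play. It reasoned that such a shift would be electronically disfavoured, so the saddle point should draw little help from cyclic delocalisation. The forecaster thought the amino group could steady positive character on C2, and it thought the vinyl group could spread spare character over its own double bond. Even so, the forecaster expected a barrier near the cost of simply pulling a bond apart. On the energy balance, the forecaster argued that a strong amide carbonyl would be traded for weaker bonding, so the product should lie above the reactant. From that the forecaster inferred that the saddle point should sit toward the product side. It pictured C8-C4 as already stretched there, and it pictured C4-O6 as still some way from closed.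

I go to the geometry. I take the breaking bond. The optimised structures show C8-C4 at 1.51 Å at the reactant end of the path and C8-C4 at 2.04 Å at the transition state. The forecast of 2.15 Å for C8-C4 was 0.11 Å too long, which counts as a hit. Next the new bond to oxygen. The saddle point has C4-O6 at 1.67 Å, and the other side has C4-O6 at 1.36 Å at the product end of the path. On this distance, the blind forecast of 1.95 Å for C4-O6 at the transition state was 0.28 Å too long.

Lengths are one gauge. I want a second one. A word on terms: by bond order is meant the Wiberg bond order in the IAO basis, by charge the IAO charge, at B3LYP-D3(BJ)/def2-SVP. The two bonds of the shift carry a bond order of 0.61 for C4-O6 at the transition state and a bond order of 0.45 for C8-C4. The frame carries a bond order of 1.19 for C8-C2 and a bond order of 1.28 for C2-O6. How far along is that? C4-O6 has covered 57% of the way to its product bond order. C8-C4 has covered 56% of the way to its product bond order. Along the path the bonds change in one stage. As to where the saddle point sits, the blind forecast that the transition state would be late does not hold: this is a central transition state.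

Now the energies. The convention comes with them: what follows is electronic energy at M06-2X/def2-TZVP on geometries from B3LYP-D3(BJ)/def2-SVP in the gas phase wherever nothing else is named, with each barrier counted from the minimum at the reactant end of the path. I take the balance between the two ends. The calculation finds a reaction energy of 29.5 kcal/mol in electronic energy between the minima at the two ends of the path at M06-2X/def2-TZVP//B3LYP-D3(BJ)/def2-SVP in the gas phase. Then the climb. I look at the geometry level, which has an 86.5 kcal/mol barrier in electronic energy above the minimum at the reactant end of the path at B3LYP-D3(BJ)/def2-SVP in the gas phase. A second functional on the same structures yields an 88.2 kcal/mol barrier in electronic energy above the minimum at the reactant end of the path at ωB97M-V/def2-TZVP//B3LYP-D3(BJ)/def2-SVP in the gas phase. The third value is an 89.1 kcal/mol barrier in electronic energy above the minimum at the reactant end of the path at M06-2X/def2-TZVP//B3LYP-D3(BJ)/def2-SVP in the gas phase. The blind forecast of 58.0 kcal/mol for the barrier in electronic energy above the minimum at the reactant end of the path at M06-2X/def2-TZVP//B3LYP-D3(BJ)/def2-SVP in the gas phase was 31.1 kcal/mol too low.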